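What does the barrier of this step come to in two kinds of calculation, and what do I allow for on a next step of its class: `C/[C:5](=[CH:4]/[C:1](C(F)(F)F)=[O:9])[O:2][C:7](=O)CC#N>>C[C:5](/[CH:4]=[C:1](/C(F)(F)F)[O:9][C:7](=O)CC#N)=[O:2]`?

Start with the bonds: O9-C7 has to be made and O2-C7 has to be broken. The step drawn here, read from left to right, is a 1,5-shift of an acyl group between the two oxygens of an enol ester of a 1,3-dicarbonyl compound.

Now look at the reactant. C7 is the carbonyl carbon of the acyl group. It bears its own carbonyl oxygen, a methylene carbon that carries the cyano group, and O2, the ester oxygen. O2 links C7 to C5. C5 also bears a methyl group and stands in a double bond to C4. C4 bears one hydrogen and is joined to C1. C1 is a ketone carbon: it bears O9 as its carbonyl oxygen and a trifluoromethyl group. As drawn, O2 and C1 lie on the same side of the C4-C5 double bond, and the chain O2, C5, C4, C1, O9 links the oxygen that bears the acyl group to the oxygen that takes it up.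

Four further bonds change their order in the same step. C1-C4 rises to a double bond and C5-O2 rises to a double bond, while O9-C1 drops to a single bond and C4-C5 drops to a single bond. The methyl, trifluoromethyl and cyano groups stay as drawn on both sides.

The product, `C[C:5](=[O:2])/[CH:4]=[C:1](\[O:9][C:7](=O)CC#N)C(F)(F)F`, is new in this: O9 now bears the acyl group, C1 is an enol carbon in a double bond to C4, C5 is a ketone carbon with O2 as its carbonyl oxygen, and O9 and C5 lie on the same side of the C1-C4 double bond.

On geometries from B3LYP-D3(BJ)/def2-SVP throughout: electronic energies in the gas phase, with barriers from the reactant at its lowest located minimum. This step's barrier is 16.6 kcal/mol at M06-2X/def2-TZVP and 14.3 kcal/mol at ωB97M-V/def2-TZVP: it moves by -2.3 kcal/mol. In its class, 160 steps computed alike, the same change comes to -2.1 kcal/mol in the median and to between -2.6 kcal/mol and -1.7 kcal/mol in eight of ten: this step lies inside that span. For a next step of this class computed alike: add the class's median to the barrier at M06-2X/def2-TZVP and allow for 0.5 kcal/mol: so near the sum came to the barrier at ωB97M-V/def2-TZVP in eight of ten or more of these steps. On this step itself 16.6 kcal/mol with the median added gives 14.5 kcal/mol, 0.2 kcal/mol from the 14.3 kcal/mol at ωB97M-V/def2-TZVP: within that allowance.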